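`C[B:1](C)[O:2][C:4](c1ccccc1)=[CH2:6].[CH2:5]=[O:9]`

How does exchanging the phenyl group on C4 for a pentafluorophenyl group alter the barrier and the transition state of this addition to formaldehyde?

Both reactions share the molecule `C=O`, the dimethylboron unit on O2 and the methylene end C6, and both run by one scheme, written for the phenyl member as `C[B:1](C)[O:2][C:4](c1ccccc1)=[CH2:6].[CH2:5]=[O:9]>>C[B:1](C)[O:9][CH2:5][CH2:6][C:4](c1ccccc1)=[O:2]`. C6-C5 forms, B1-O9 forms and O2-B1 breaks, all in the same step. C4-O2 rises to a double bond, C6-C4 drops to a single bond, and O9-C5 drops to a single bond. Only the group on C4 differs: phenyl in `[CH2:6]=[C:4]([O:2][B:1](C)C)c1ccccc1`, pentafluorophenyl in `[CH2:6]=[C:4]([O:2][B:1](C)C)c1c(F)c(F)c(F)c(F)c1F`. C4 is an end of none of the three bonds that form or break; it stands next to C6, which gains a bond, and next to O2, which loses one.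

Does this change on C4 move the barrier, and in which direction? Which of the three bonds responds at the transition state, and where does the step end?

Throughout, the setting, unless another is named: electronic energy, ωB97M-V/def2-TZVP//B3LYP-D3(BJ)/def2-SVP, the gas phase, with a barrier measured from the separated molecules. Computed for this pair, from the phenyl member to the pentafluorophenyl member the barrier in electronic energy above the separated molecules at ωB97M-V/def2-TZVP//B3LYP-D3(BJ)/def2-SVP in the gas phase goes up by 1.4 kcal/mol, from 0.1 kcal/mol to 1.5 kcal/mol.

Now the two transition states. In each, the reacting atoms form a ring of six atoms, a chair. Charges are IAO charges and bond orders are Wiberg bond orders in the IAO basis, at B3LYP-D3(BJ)/def2-SVP. The transition state is early in both members.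

The group stands on C4, next to C6. How far has C6-C5 come? The share of its change in bond order that C6-C5 has made at the transition state of the pentafluorophenyl member, 21%, is larger than that at the transition state of the phenyl member, 10%.

The second new bond joins boron to the oxygen of `[CH2:5]=[O:9]`. How far has B1-O9 come? The share of its change in bond order that B1-O9 has made at the transition state of the phenyl member, 40%, is smaller than that at the transition state of the pentafluorophenyl member, 49%. Within each member, B1-O9 is further along than C6-C5 at the transition state of the phenyl member, and B1-O9 is further along than C6-C5 at the transition state of the pentafluorophenyl member.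

O2, the other neighbour of C4, holds the bond that breaks. What has happened to O2-B1? O2-B1 stands at 23% of its change in bond order at the transition state of the phenyl member, and O2-B1 stands at 28% of its change in bond order at the transition state of the pentafluorophenyl member. At the transition state of the pentafluorophenyl member, B1-O9 is further along than O2-B1.

On O2 itself, the charge on O2 at the transition state of the phenyl member, -0.38 e, is more negative than that at the transition state of the pentafluorophenyl member, -0.35 e. Across the ring, the two members are about the same in the charge on C6, the charge on B1, the charge on O9 and the charge on C5, all at the transition state.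

Where does the step end? The reaction energy in electronic energy between the separate, relaxed molecules of the two sides at ωB97M-V/def2-TZVP//B3LYP-D3(BJ)/def2-SVP in the gas phase for the pentafluorophenyl member, -33.5 kcal/mol, is higher than that for the phenyl member, -35.2 kcal/mol.

For a second look at the two barriers, the barrier in electronic energy above the separated molecules at B3LYP-D3(BJ)/def2-SVP in the gas phase for the pentafluorophenyl member, -1.9 kcal/mol, is higher than that for the phenyl member, -3.2 kcal/mol.

Does the barrier go along with the progress of C6-C5 at the transition state?

In this pair the lower barrier in electronic energy above the separated molecules at ωB97M-V/def2-TZVP//B3LYP-D3(BJ)/def2-SVP in the gas phase goes with the smaller share of its change in bond order that C6-C5 has made at the transition state.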